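The question is which bonds change when an alpha-oxoketene meets an aldehyde, and what barrier the calculation assigns to that step. In `C[C:10](=[O:9])[CH:2]=[C:7]=[O:1]`, C2 bears one hydrogen and stands between two carbons: C10, the carbon of an acetyl group, with its methyl group and its oxygen O9, and C7, the central carbon of the ketene unit, doubly bonded to C2 and to O1. In `CC(C)(C)C[CH:5]=[O:3]`, the aldehyde carbon C5 bears one hydrogen, its oxygen O3 and a methylene group that carries a tert-butyl group. The reaction as drawn is `C[C:10](=[O:9])[CH:2]=[C:7]=[O:1].CC(C)(C)C[CH:5]=[O:3]>>CC(C)(C)C[C@H:5]1[O:9][C:10](C)=[CH:2][C:7](=[O:1])[O:3]1`. The step drawn here, read from left to right, is a [4+2] cycloaddition of an alpha-oxoketene with a carbonyl compound to a 1,3-dioxin-4-one.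

The four atoms O9, C10, C2 and C7 form a chain in the ketene partner, and C5 and O3 are the two atoms of the aldehyde carbonyl group. Each end of the chain meets one atom of that carbonyl group: O9 meets C5, and C7 meets O3. The new bonds are O9-C5 and C7-O3, so two bonds form, and none breaks. Inside the chain, C10-C2 rises to a double bond, while O9-C10 drops to a single bond and C2-C7 drops to a single bond. In the aldehyde part, C5-O3 drops to a single bond. C7-O1 is drawn as a double bond on both sides of the arrow. The methyl group on C10, the hydrogen on C2 and the hydrogen on C5 take no part in the bond changes as drawn.

The product holds a ring of six atoms, with a carbon-carbon double bond between C10 and C2. C7 is now an ester carbonyl carbon, and C5, with its hydrogen and its side chain, now bears two ring oxygens and is drawn as a stereocentre of one configuration.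

Geometries from B3LYP-D3(BJ)/def2-SVP; on them electronic energies in the gas phase, barriers from the complex of the two partners. The barriers here count from the complex to which the two molecules first bind: at B3LYP-D3(BJ)/def2-SVP it lies 7.7 kcal/mol below them, and from them the barrier would read -3.7 kcal/mol, a negative number. The depth of the complex is no sharp number here: in a double-zeta basis close partners borrow each other's basis functions, and that lowers both the complex and the transition state by a few kcal/mol against the separated molecules. The barrier of this step: 4.0 kcal/mol at B3LYP-D3(BJ)/def2-SVP; 7.3 kcal/mol at ωB97M-V/def2-TZVP; the move, +3.3 kcal/mol. That move has a median of +3.2 kcal/mol in its class (248 steps computed alike) and runs from +2.1 kcal/mol to +3.8 kcal/mol in eight of ten: this step lies inside that span. Add the class's median to a barrier at B3LYP-D3(BJ)/def2-SVP: in eight of ten or more of these steps the sum lay within 1.1 kcal/mol of the barrier at ωB97M-V/def2-TZVP; on a next step of the class allow for as much. For this step too the sum came within the allowance: 7.2 kcal/mol, 0.1 kcal/mol from its barrier at ωB97M-V/def2-TZVP; with nothing added the two barriers lie 3.3 kcal/mol apart; this step is one of the 248 steps counted.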